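Which bonds have to be made and broken in `C[N+:8](C)(C)[N-:7][C:3](=[O:5])[CH:9]1CCC1>>C[N:8](C)C.C1C[CH:9]([N:7]=[C:3]=[O:5])C1`, and what stands at the reacting atoms? The step drawn here, read from left to right, is a Curtius-type rearrangement of an N-acyl aminimide, the carbon group passing from the acyl carbon to nitrogen as the tertiary amine leaves. C9-N7 has to form, and C9-C3 and N7-N8 have to break. C3-N7, a single bond in the reactant, rises to a double bond in the same step. The reactant `C[N+:8](C)(C)[N-:7][C:3](=[O:5])[CH:9]1CCC1` is one molecule with two formal charges on neighbouring atoms: N8 carries the positive charge and three methyl groups, and N7, bonded to N8 and C3, carries the negative charge. C3 is a carbonyl carbon, double-bonded to O5 and single-bonded to N7 and C9. C9 belongs to a four-membered ring of carbon atoms and bears one hydrogen between two ring methylene groups. The products, both free of formal charges, are two molecules. N8 ends as the nitrogen of trimethylamine, `CN(C)C`. The other product, `[O:5]=[C:3]=[N:7][CH:9]1CCC1`, is an isocyanate, in which C9 is bonded to N7, N7 is double-bonded to C3, and C3 is double-bonded to O5. Nothing was optimised in a solvent model: the gas-phase geometries are kept, and the energy in such a model is computed on them as they are; each barrier stands above the reactant at its lowest located minimum; one level serves throughout, B3LYP-D3(BJ)/def2-SVP, and the energies are electronic. The barrier of this step is 31.5 kcal/mol in the gas phase, 37.1 kcal/mol in a conductor-like polarizable continuum model of acetonitrile: the change of medium shifts the barrier by +5.6 kcal/mol. Among the steps counted for the class, 33 in all, the barrier shifts by a median of +5.1 kcal/mol, in eight of ten steps by +4.3 kcal/mol to +6.0 kcal/mol; this step is one of the counted; it lies within that span. If a further step of this class is in question, add 5.1 kcal/mol to its barrier in the gas phase to estimate the one in the conductor-like model of acetonitrile; the margin that goes with the estimate is 0.9 kcal/mol, the span's greatest distance from the median; the margin is as wide as the shift scatters in the class and says nothing of a model's accuracy. This step's barrier by the rule is 31.5 kcal/mol plus 5.1 kcal/mol, which is 36.6 kcal/mol; the barrier computed in the conductor-like model of acetonitrile is 37.1 kcal/mol; the gap, 0.5 kcal/mol, lies inside the margin; without the 5.1 kcal/mol of the rule the gap is 5.6 kcal/mol.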